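Student: How high is the barrier when these two molecules join into a ring, and what does the transition state look like?

Tutor: Let us begin where a forecaster began who saw only the drawn structures. The forecaster thought at once of a cycloaddition that would run as a single pericyclic event. It reasoned that the carbon end of the three-atom unit would bond to the unsubstituted methylene carbon of the alkene, while the oxygen would close onto the carbon that carries the methyl group and the fluorine. The forecaster argued that the carbon-carbon contact would be the tighter one at the saddle point, since in its view carbon-carbon bonding should carry the step. The carbon-oxygen contact was expected to stay longer, because the oxygen would be approaching a carbon that already bears fluorine. On the barrier, the forecaster reasoned that fluorine would slightly deactivate the alkene and that the methyl group would work the other way. It thought that making a quaternary carbon would cost something, and that the vinyl group would slightly stabilise the three-atom unit. The forecaster assumed that the cost of bringing the two molecules together would already be paid in their complex. The transition state was expected to come early, with both new bonds still long.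

Now the structures themselves, with names we can use. For the rest of the answer, partner A is `C=C[C:5]#[N+:2][O-:4]`, which bears N2, O4 and C5, and partner B is `[CH2:1]=[C:6](C)F`, which bears C1 and C6. The whole change is `C=C[C:5]#[N+:2][O-:4].C[C:6](F)=[CH2:1]>>C=C[C:5]1=[N:2][O:4][C@@:6](C)(F)[CH2:1]1`. Two bonds form, C5-C1 and O4-C6, and the product `C=C[C:5]1=[N:2][O:4][C@@:6](C)(F)[CH2:1]1` holds a five-membered ring as drawn. In the drawing, C5-N2 drops to a double bond and C1-C6 drops to a single bond. The vinyl group on C5 stays outside the ring, and so do the methyl group and the fluorine on C6.

With that in hand we can ask about geometry. At the saddle point the five reacting atoms form a ring, and the optimised structure has a C5-C1 distance of 2.22 Å at the transition state. On this carbon-carbon contact, the forecast of 2.20 Å for C5-C1 is 0.02 Å shorter than the calculated value and counts as a hit. The other new contact comes out as an O4-C6 distance of 2.43 Å. The forecast of 2.40 Å for O4-C6 is 0.03 Å shorter than the calculated value and counts as a hit. For scale, the finished ring shows a C5-C1 distance of 1.51 Å at the product end of the path and an O4-C6 distance of 1.42 Å.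

Distances tell one part; the electrons tell another. A word on definitions: the charges are IAO charges and the bond orders are of Wiberg's kind, in the IAO basis, at B3LYP-D3(BJ)/def2-SVP. By that measure, C5-C1 stands at 28% of its change in bond order at the transition state, and O4-C6 stands at 17% of its change in bond order. The bonds already present have also moved, and the calculation finds C5-N2 with a bond order of 2.05 and C1-C6 with a bond order of 1.61. As a single figure, on average the two forming bonds stand at 23% of their change in bond order. Regarding the place of the saddle point on the path, the blind forecast that the transition state would be early holds: this is an early transition state. As to the course of events, along the path the bonds change in one stage.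

Now the energies, and a convention for them: what follows is free energy (harmonic, 1 M) at ωB97M-V/def2-TZVP on geometries from B3LYP-D3(BJ)/def2-SVP in the gas phase wherever nothing else is named, with each barrier counted from the complex of the two partners. It helps to look at what each molecule pays to reach its shape at the saddle point. Bending the three-atom unit takes 17.4 kcal/mol of electronic energy to distort partner A into its transition-state shape at B3LYP-D3(BJ)/def2-SVP in the gas phase. The alkene needs 4.5 kcal/mol of electronic energy to distort partner B into its transition-state shape at B3LYP-D3(BJ)/def2-SVP in the gas phase. Against these costs stands an electronic interaction energy of -12.9 kcal/mol between the two distorted partners at the transition state at B3LYP-D3(BJ)/def2-SVP in the gas phase. The bookkeeping closes: the 17.4 kcal/mol of electronic energy to distort partner A, the 4.5 kcal/mol of electronic energy to distort partner B and the electronic interaction energy of -12.9 kcal/mol between them add up to the barrier of 9.0 kcal/mol in electronic energy above the separated molecules at B3LYP-D3(BJ)/def2-SVP in the gas phase.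

Now we can turn to what you asked at the start. The ring formation itself comes with a -46.5 kcal/mol reaction energy in free energy (harmonic, 1 M) between the minima at the two ends of the path at ωB97M-V/def2-TZVP//B3LYP-D3(BJ)/def2-SVP in the gas phase. The climb to the saddle point is a 21.2 kcal/mol barrier in free energy (harmonic, 1 M) above the complex of the two partners at ωB97M-V/def2-TZVP//B3LYP-D3(BJ)/def2-SVP in the gas phase. For the height you asked about, the blind forecast of 21.0 kcal/mol for the barrier in free energy (harmonic, 1 M) above the complex of the two partners at ωB97M-V/def2-TZVP//B3LYP-D3(BJ)/def2-SVP in the gas phase lies 0.2 kcal/mol under the calculated value and counts as a hit.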